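`O([O-:2])[N+:3](=[CH2:4])[CH3:5]`

C5-O2 has to be made and C5-N3 has to be broken in `O([O-:2])[N+:3](=[CH2:4])[CH3:5]>>O([O:2][CH3:5])[N:3]=[CH2:4]`. This step is classed by the bonds that change in it: a carbon-oxygen bond forms and a carbon-nitrogen bond breaks; the other members are steps that start from one molecule, taken from a public data set and computed anew, that share this pattern. For the class it counts which bonds change and which of them share an atom, nothing else in the molecule; no member has more than 10 non-hydrogen atoms.

The reactant is one open-chain molecule of five non-hydrogen atoms: two carbons, one nitrogen and two oxygens. N3 is the branch point and has three neighbours. It bears a methyl group through C5, a methylene end through a double bond to C4, and an unlabelled oxygen through a single bond. That oxygen carries O2, the terminal atom of the chain. As drawn, N3 has a positive formal charge and O2 a negative one, with the unlabelled oxygen between them, and the molecule as a whole is neutral. C5 carries three hydrogens, and N3 is its sole non-hydrogen neighbour. C4 carries two hydrogens. O2 has the unlabelled oxygen as its sole neighbour. The product is new in its C5-O2 bond: O2 now bears the methyl group, N3 now has two neighbours, C4 and the unlabelled oxygen, and neither N3 nor O2 carries a formal charge.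

In this class one molecule passes through the saddle point; level, geometries and harmonic frequencies: B3LYP-D3(BJ)/def2-SVP, gas phase; both barriers count from the minimum at the reactant end of the path. The energy that vibrations keep at absolute zero, the zero-point energy, differs between starting point and saddle point: that difference is added to the electronic barrier. With zero-point energy the barrier of this step reads 36.0 kcal/mol, in electronic energy 37.9 kcal/mol: they differ by the correction, -1.9 kcal/mol. 137 steps of the class are counted: their median correction is -2.1 kcal/mol, and four of five run from -2.7 kcal/mol to -0.9 kcal/mol; this step's correction lies inside that range. An estimate for a further step of the class: its electronic barrier with 2.1 kcal/mol taken off, give or take 1.2 kcal/mol; at least four counted steps in five bear that out. Here: 37.9 kcal/mol less 2.1 kcal/mol leaves 35.8 kcal/mol, against 36.0 kcal/mol computed: 0.2 kcal/mol apart, inside the margin.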